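The forecaster could see the two drawn molecules, the list of bonds that change, and the statement of method and medium; no computed length, charge or energy was available to it. The reaction is `C/N=[C:8](\C)[N:2](C)C.C[C:1]#[N:5]>>C/N=[C:8](C)/[N:5]=[C:1](/C)[N:2](C)C`, and partner A is `C[C:1]#[N:5]`, which bears C1 and N5, and partner B is `C/N=[C:8](\C)[N:2](C)C`, which bears N2 and C8. As drawn, partner A is a nitrile whose carbon C1 bears a methyl group. Partner B is an amidine in which C8 carries a methyl group, a methylimino nitrogen and the dimethylamino nitrogen N2. In the product the unit made of C1 and N5 stands between N2 and C8. N2-C1 forms, C8-N5 forms, and N2-C8 breaks. All four reacting atoms are neutral as drawn, and no further reagent takes part.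

The forecaster pictured a single four-centre exchange in which the nitrile would have to bend as it enters the ring. It mistook N2 for the strongest nucleophile present, which is in fact the amidine's imino nitrogen, and reasoned that C1 should be a poor electrophile. It thought that N5 should be a weak nucleophile and that C8 should be only weakly electrophilic because of donation that it mistakenly ascribed to the imino nitrogen, although the π donor to C8 is N2. C8-N5 was therefore expected to remain long at the saddle point. The forecaster argued that N2-C8 should be stretched only a short way, since C8 would be kept in place by its conjugation with the remaining nitrogen. The forecaster judged that the exchange of a triple and a single bond for a double and two single bonds should come close to thermoneutral, so the saddle point should lie near the middle of the path. For the barrier, the forecaster assumed that the small ring and the bending of the nitrile should impose a penalty that the donor strength of N2 would offset only in part.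

The optimised saddle point is a ring of four atoms and has a single imaginary frequency of 369i cm-1. Its geometry comes next, beginning with the new bond from C8. The calculation places C8-N5 at 1.89 Å at the transition state, against C8-N5 at 1.38 Å at the product end of the path. The blind forecast of 2.05 Å for C8-N5 at the transition state came out 0.16 Å too long. The bond that opens is found with N2-C8 at 1.40 Å at the reactant end of the path and N2-C8 at 1.68 Å at the transition state. On this distance, the forecast of 1.62 Å for N2-C8 came out 0.06 Å too short, which counts as a hit. The remaining ring bond shows N2-C1 at 1.53 Å.

How far each bond has changed is a question of bond order, and the charges are IAO charges and the bond orders are of Wiberg's kind, in the IAO basis, at B3LYP-D3(BJ)/def2-SVP. In these terms N2-C1 has covered 67% of the way to its product bond order at the transition state, while C8-N5 has covered 40% of the way to its product bond order. For the breaking bond, N2-C8 has covered 40% of the way to its product bond order. Over the set, on average the three forming and breaking bonds stand at 49% of their change in bond order. Regarding the place of the saddle point on the path, the blind forecast that the transition state would be central holds: this is a central transition state.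

The motion along the imaginary mode is distributed in its own way: of the stretching of the three forming and breaking bonds in the imaginary mode, C8-N5 makes up 71%. Charge also passes between the molecules, and partner A has taken up 0.21 e of charge at the transition state.

The remaining question is the height of the saddle point. A convention is needed here: unless something else is named, an energy here is an electronic energy at ωB97M-V/def2-TZVP on geometries from B3LYP-D3(BJ)/def2-SVP in the gas phase, and a barrier is counted from the separated molecules. Splitting the energy at the geometry level yields an electronic distortion energy of partner A of 24.9 kcal/mol at B3LYP-D3(BJ)/def2-SVP in the gas phase. The amidine requires an electronic distortion energy of partner B of 34.0 kcal/mol at B3LYP-D3(BJ)/def2-SVP in the gas phase. Set against these is an electronic interaction energy of -7.2 kcal/mol between the two distorted partners at the transition state at B3LYP-D3(BJ)/def2-SVP in the gas phase. At the geometry level itself the result is a barrier of 51.8 kcal/mol in electronic energy above the separated molecules at B3LYP-D3(BJ)/def2-SVP in the gas phase. A single-point evaluation on the same geometries gives a barrier of 55.3 kcal/mol in electronic energy above the separated molecules at M06-2X/def2-TZVP//B3LYP-D3(BJ)/def2-SVP in the gas phase. The reference evaluation arrives at a barrier of 54.2 kcal/mol in electronic energy above the separated molecules at ωB97M-V/def2-TZVP//B3LYP-D3(BJ)/def2-SVP in the gas phase. The blind forecast of 40.0 kcal/mol for the barrier in electronic energy above the separated molecules at ωB97M-V/def2-TZVP//B3LYP-D3(BJ)/def2-SVP in the gas phase came out 14.2 kcal/mol too low.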